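In `Br[c:2]1o[cH:4][cH:6][cH:8]1.COC(OC)[CH:9]=[O:7]>>COC(OC)[C@H:9]1[C@@H:4]2O[C@@:2](Br)([CH:8]=[CH:6]2)[O:7]1`, two new bonds have to be made, C4-C9 and C2-O7, and no bond is drawn as breaking outright. Further bonds change their drawn order: C9-O7 drops to a single bond, C4-C6 and C8-C2 each drop to a single bond, and C6-C8 rises to a double bond. The five-membered ring of `Br[c:2]1[cH:8][cH:6][cH:4]o1` carries bromine on C2, and its ring oxygen links C2 to C4. In `COC([CH:9]=[O:7])OC`, C9 bears the dimethoxymethyl group and is double-bonded to O7. In `COC(OC)[C@@H:9]1[O:7][C@:2]2(Br)[CH:8]=[CH:6][C@H:4]1O2`, C2 holds bromine, the old ring oxygen and O7, and C4 is bonded to C9, so that the ring oxygen now bridges C2 and C4. The reacting atoms of the transition state form a ring of six atoms, and its shape is endo. The step drawn here, read from left to right, is a hetero-Diels-Alder reaction of a diene with a heterodienophile.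

How high is the barrier of this saddle point? Which number does the same saddle point carry in another kind of energy, at another level of theory or in another medium? And where does the step end?

The level is ωB97M-V/def2-TZVP//B3LYP-D3(BJ)/def2-SVP in the gas phase, the energies are given in electronic energy and a barrier is counted from the separated molecules, unless something else is named. In the calculation, the step has to cross a barrier of 19.0 kcal/mol at ωB97M-V/def2-TZVP//B3LYP-D3(BJ)/def2-SVP in the gas phase, in electronic energy, above the separated molecules. Zero-point energy is the first correction, and the step then has a barrier of 20.6 kcal/mol at ωB97M-V/def2-TZVP//B3LYP-D3(BJ)/def2-SVP in the gas phase, in electronic energy with zero-point energy, above the separated molecules. Enthalpy comes next, with a barrier of 19.8 kcal/mol at ωB97M-V/def2-TZVP//B3LYP-D3(BJ)/def2-SVP in the gas phase, in enthalpy, above the separated molecules.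

The free energy of activation is the difference in Gibbs free energy between the saddle point and the separated reactants in their standard state. The step now has a barrier of 34.5 kcal/mol at ωB97M-V/def2-TZVP//B3LYP-D3(BJ)/def2-SVP in the gas phase, in free energy (harmonic, 1 atm), above the separated molecules. Treating the low modes separately leads to a barrier of 35.1 kcal/mol at ωB97M-V/def2-TZVP//B3LYP-D3(BJ)/def2-SVP in the gas phase, in free energy (low modes after Grimme, 1 atm), above the separated molecules. Changing the standard state leads to a barrier of 32.6 kcal/mol at ωB97M-V/def2-TZVP//B3LYP-D3(BJ)/def2-SVP in the gas phase, in free energy (harmonic, 1 M), above the separated molecules. With both of these choices in place, the step has a barrier of 33.2 kcal/mol at ωB97M-V/def2-TZVP//B3LYP-D3(BJ)/def2-SVP in the gas phase, in free energy (low modes after Grimme, 1 M), above the separated molecules.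

The structures now stay in place while the method is exchanged. Level after level on the same structures (the saddle point and the minima on both sides, from B3LYP-D3(BJ)/def2-SVP), the barrier in electronic energy above the separated molecules in the gas phase reads 16.9 kcal/mol at B3LYP-D3(BJ)/def2-SVP, 15.8 kcal/mol at B3LYP-D3(BJ)/6-31G(d), 21.1 kcal/mol at B3LYP-D3(BJ)/def2-TZVP, 13.2 kcal/mol at PBE0-D3(BJ)/def2-SVP and 19.0 kcal/mol at ωB97M-V/def2-TZVP.

Two solvents enter last. At B3LYP-D3(BJ)/def2-SVP, in electronic energy, a conductor-like polarizable continuum model of acetonitrile in place of the gas phase moves the barrier, counted from the separated molecules, by 0.0 kcal/mol: the two values count as about the same. At B3LYP-D3(BJ)/def2-SVP, in electronic energy, a conductor-like polarizable continuum model of toluene in place of the gas phase moves the barrier, counted from the separated molecules, by 0.1 kcal/mol: the two values count as about the same.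

The step has a 6.3 kcal/mol reaction energy at B3LYP-D3(BJ)/def2-SVP in the gas phase, in electronic energy, between the minima at the two ends of the path. The path ends with a -0.1 kcal/mol reaction energy at ωB97M-V/def2-TZVP//B3LYP-D3(BJ)/def2-SVP in the gas phase, in electronic energy, between the minima at the two ends of the path.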